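The five-membered ring of `C[C@@H:4]1[CH:1]=[C:6](c2ccco2)[CH2:3][C:7]1=[O:2]` carries a group on or beside each atom that reacts. C7 is the carbonyl carbon, double-bonded to O2. Its two ring neighbours are C4, a stereocentre that bears a methyl group and a hydrogen, and C3, a methylene. C1 and C6 are joined by the double bond of the ring, with C1 next to C4 and C6 next to C3. C6 also bears a furan ring, attached through the furan carbon next to the ring oxygen.

The step as drawn is `C[C@@H:4]1[CH:1]=[C:6](c2ccco2)[CH2:3][C:7]1=[O:2]>>C/[CH:4]=[CH:1]/[C:6](c1ccco1)=[CH2:3].[C-:7]#[O+:2]`. As drawn, from left to right, this step is a cheletropic loss of carbon monoxide from a cyclic ketone to a diene. Two bonds break, C4-C7 and C3-C7, and C7 departs with O2 as carbon monoxide. In the open chain that remains, C4-C1 rises to a double bond, C6-C3 rises to a double bond, and C1-C6 drops to a single bond, while in the carbon monoxide C7-O2 rises to a triple bond.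

The saddle point of this step and the minima on both sides were optimised at B3LYP-D3(BJ)/def2-SVP. Every other level here is a single point on those geometries. How high does the barrier stand at each level, how far does the number differ from one level to another, and what does each level give for the two sides of the step? Unless something else is named, an energy here is an electronic energy at B3LYP-D3(BJ)/def2-SVP in the gas phase, and a barrier is counted from the reactant at its lowest located minimum.

Each of the five single points has its own shift from the level of the geometry, and these shifts come ahead of the barriers. To begin, in electronic energy in the gas phase, the change from B3LYP-D3(BJ)/def2-SVP to PBE0-D3(BJ)/def2-SVP//B3LYP-D3(BJ)/def2-SVP raises the barrier, counted from the reactant at its lowest located minimum, by 6.8 kcal/mol. Then, in electronic energy in the gas phase, the change from B3LYP-D3(BJ)/def2-SVP to PBE0-D3(BJ)/def2-TZVP//B3LYP-D3(BJ)/def2-SVP raises the barrier, counted from the reactant at its lowest located minimum, by 3.3 kcal/mol. The series continues: in electronic energy in the gas phase, the change from B3LYP-D3(BJ)/def2-SVP to ωB97X-D/def2-SVP//B3LYP-D3(BJ)/def2-SVP raises the barrier, counted from the reactant at its lowest located minimum, by 8.4 kcal/mol. Beside this entry stands another: in electronic energy in the gas phase, the change from B3LYP-D3(BJ)/def2-SVP to ωB97X-D/def2-TZVP//B3LYP-D3(BJ)/def2-SVP raises the barrier, counted from the reactant at its lowest located minimum, by 4.6 kcal/mol. To close the series, in electronic energy in the gas phase, the change from B3LYP-D3(BJ)/def2-SVP to ωB97X-D/6-311+G(d,p)//B3LYP-D3(BJ)/def2-SVP raises the barrier, counted from the reactant at its lowest located minimum, by 5.0 kcal/mol.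

Now the barriers themselves, in the same order. The optimised saddle point comes with a barrier in electronic energy above the reactant at its lowest located minimum at B3LYP-D3(BJ)/def2-SVP in the gas phase that comes to 52.3 kcal/mol. The single points open with a barrier in electronic energy above the reactant at its lowest located minimum at PBE0-D3(BJ)/def2-SVP//B3LYP-D3(BJ)/def2-SVP in the gas phase that comes to 59.1 kcal/mol. Then comes a barrier in electronic energy above the reactant at its lowest located minimum at PBE0-D3(BJ)/def2-TZVP//B3LYP-D3(BJ)/def2-SVP in the gas phase that comes to 55.6 kcal/mol. Next stands a barrier in electronic energy above the reactant at its lowest located minimum at ωB97X-D/def2-SVP//B3LYP-D3(BJ)/def2-SVP in the gas phase that comes to 60.7 kcal/mol. The calculation also yields a barrier in electronic energy above the reactant at its lowest located minimum at ωB97X-D/def2-TZVP//B3LYP-D3(BJ)/def2-SVP in the gas phase that comes to 56.9 kcal/mol. The series closes with a barrier in electronic energy above the reactant at its lowest located minimum at ωB97X-D/6-311+G(d,p)//B3LYP-D3(BJ)/def2-SVP in the gas phase that comes to 57.2 kcal/mol.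

There remain the two sides of the step, `C[C@@H]1C=C(c2ccco2)CC1=O` on the left and `C=C(/C=C/C)c1ccco1` with `[C-]#[O+]` on the right. The optimised minima come with a reaction energy in electronic energy between the separate, relaxed molecules of the two sides at B3LYP-D3(BJ)/def2-SVP in the gas phase that comes to 31.7 kcal/mol. The single points open with a reaction energy in electronic energy between the separate, relaxed molecules of the two sides at PBE0-D3(BJ)/def2-SVP//B3LYP-D3(BJ)/def2-SVP in the gas phase that comes to 41.9 kcal/mol. Then comes a reaction energy in electronic energy between the separate, relaxed molecules of the two sides at PBE0-D3(BJ)/def2-TZVP//B3LYP-D3(BJ)/def2-SVP in the gas phase that comes to 36.4 kcal/mol. Next stands a reaction energy in electronic energy between the separate, relaxed molecules of the two sides at ωB97X-D/def2-SVP//B3LYP-D3(BJ)/def2-SVP in the gas phase that comes to 35.9 kcal/mol. The calculation also yields a reaction energy in electronic energy between the separate, relaxed molecules of the two sides at ωB97X-D/def2-TZVP//B3LYP-D3(BJ)/def2-SVP in the gas phase that comes to 29.6 kcal/mol. The series closes with a reaction energy in electronic energy between the separate, relaxed molecules of the two sides at ωB97X-D/6-311+G(d,p)//B3LYP-D3(BJ)/def2-SVP in the gas phase that comes to 30.6 kcal/mol.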